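How can one saddle point have several barriers, and which of them am I quoting?

Begin with the bonds to be made and broken in `CC(C)(C)/[CH:3]=[CH:8]/[CH+][C:9](C(F)(F)F)=[CH2:1]>>CC(C)(C)[C@H:3]1[CH2:1][C+:9](C(F)(F)F)C=[CH:8]1`. C1-C3 forms, joining the methylene end C1 to C3, the carbon that bears the tert-butyl group. No drawn bond breaks outright. C1-C9 drops to a single bond, and C8-C3 drops to a single bond. The positive charge, drawn on the unlabelled carbon between C8 and C9 on the left, is drawn on C9 on the right, the carbon that bears the trifluoromethyl group. That unlabelled carbon is now drawn double to C8. As drawn, from left to right, this step is a 4 pi electrocyclic ring closure of a pentadienyl cation.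

Your question is a fair one, so let us put it in parts. How high does the saddle point stand above the reactant? Does that height change when the same geometries are scored by other methods? And where does the step end, in energy, once the new ring is closed?

For the height, a convention comes before any number: unless something else is named, an energy here is an electronic energy at ωB97M-V/def2-TZVP on geometries from B3LYP-D3(BJ)/def2-SVP in the gas phase, and a barrier is counted from the reactant at its lowest located minimum. On that convention, the calculation arrives at a barrier in electronic energy above the reactant at its lowest located minimum at ωB97M-V/def2-TZVP//B3LYP-D3(BJ)/def2-SVP in the gas phase that comes to 13.0 kcal/mol.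

Now keep the structures fixed and exchange only the method that scores them. The barrier in electronic energy above the reactant at its lowest located minimum in the gas phase, always with the saddle point and the minima on both sides as optimised at B3LYP-D3(BJ)/def2-SVP, comes to 15.7 kcal/mol at B3LYP-D3(BJ)/def2-SVP, 14.6 kcal/mol at M06-2X/def2-TZVP, 12.9 kcal/mol at PBE0-D3(BJ)/def2-SVP, 13.8 kcal/mol at ωB97X-D/def2-TZVP and 13.0 kcal/mol at ωB97M-V/def2-TZVP.

Take these one at a time, each set beside the method that produced the geometries. Begin with the Minnesota functional: in electronic energy in the gas phase, the change from B3LYP-D3(BJ)/def2-SVP to M06-2X/def2-TZVP//B3LYP-D3(BJ)/def2-SVP lowers the barrier, counted from the reactant at its lowest located minimum, by 1.1 kcal/mol. Turn next to the range-separated one with the dispersion term: in electronic energy in the gas phase, the change from B3LYP-D3(BJ)/def2-SVP to ωB97X-D/def2-TZVP//B3LYP-D3(BJ)/def2-SVP lowers the barrier, counted from the reactant at its lowest located minimum, by 1.9 kcal/mol. The remaining comparison stays with the smaller basis: in electronic energy in the gas phase, the change from B3LYP-D3(BJ)/def2-SVP to PBE0-D3(BJ)/def2-SVP//B3LYP-D3(BJ)/def2-SVP lowers the barrier, counted from the reactant at its lowest located minimum, by 2.8 kcal/mol.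

That leaves the last of your parts, the end of the path. The step has a reaction energy of -13.3 kcal/mol in electronic energy between the minima at the two ends of the path at B3LYP-D3(BJ)/def2-SVP in the gas phase. It also has a reaction energy of -16.5 kcal/mol in electronic energy between the minima at the two ends of the path at ωB97M-V/def2-TZVP//B3LYP-D3(BJ)/def2-SVP in the gas phase.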